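The 2-pyridyl member: `C=[C:3]1[O:2][C:5](=O)[C@:4]1(C)c1ccccn1>>C=[C:3]=[O:2].C[C:4](c1ccccn1)=[C:5]=O`. The trifluoroacetyl member: `C=[C:3]1[O:2][C:5](=O)[C@@:4]1(C)C(=O)C(F)(F)F>>C=[C:3]=[O:2].C[C:4](C(=O)C(F)(F)F)=[C:5]=O`.

Taken from left to right as drawn, the one reaction is a [2+2] cycloreversion of a 4-alkylidene beta-lactone to two ketenes and so is the other.

The single change between the two structures is the group on C4: a 2-pyridyl group in the 2-pyridyl member, a trifluoroacetyl group in the trifluoroacetyl member. The left-hand side of each reaction is one molecule, a four-membered ring of three carbons and one oxygen, with a methylene group attached by a double bond outside the ring. Around that ring run C3, O2, C5 and C4; C3 bears the methylene group, C5 a carbonyl oxygen, and C4 a methyl group and the changed group. The right-hand side is two molecules, both ketenes. One holds the methylene carbon, C3 and O2, and is the same molecule in both members. The other holds C4 and C5 with the oxygen of C5. C4-C3 and C5-O2 break, so no lactone ring remains. C4-C5 rises to a double bond, and so does O2-C3. The changed group stands on an atom whose bonds change, on each side: on the left-hand side C4 is a ring atom bonded to C3 and C5, and on the right-hand side C4 is one end of the C4-C5 double bond. In the 2-pyridyl member a ring carbon next to the nitrogen is bonded to C4; in the trifluoroacetyl member the carbonyl carbon of the group is.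

Only the kind of energy changes; level and medium stay B3LYP-D3(BJ)/def2-SVP and the gas phase; right-hand side less left-hand side, taken between the separate, relaxed molecules of the two sides: that is either member's reaction energy; lower means further towards the negative; at 1.0 kcal/mol or less apart, two reaction energies are too close to call; structures are not part of the comparison: reactants and products are those of B3LYP-D3(BJ)/def2-SVP, and so are the harmonic frequencies; in the free energies the temperature is 298.15 K and each molecule is an ideal gas at 1 atm; two product molecules have more free motion than the one reactant had, and only the free energy counts that gain of entropy. For the reaction energy in electronic energy the calculation returns 24.7 kcal/mol for the 2-pyridyl member and 16.9 kcal/mol for the trifluoroacetyl member; the two differ by 7.8 kcal/mol, with the trifluoroacetyl member the lower. The 2-pyridyl member's reaction energy in free energy amounts to 7.8 kcal/mol, the trifluoroacetyl member's to -1.0 kcal/mol; the trifluoroacetyl member's reaction energy is the lower of the two, by 8.8 kcal/mol. The trifluoroacetyl member's reaction energy less the 2-pyridyl member's equals the energy of an exchange on paper, in which the trifluoroacetyl member's reaction runs forwards and the 2-pyridyl member's backwards. The step from electronic energy to free energy changes the reaction energy of the 2-pyridyl member by -16.9 kcal/mol and that of the trifluoroacetyl member by -17.9 kcal/mol; the difference between the two changes by 1.0 kcal/mol, from -7.8 kcal/mol to -8.8 kcal/mol. In this class, where 39 pairs of 40 reactions are counted, a pair's difference changes by a median of 0.3 kcal/mol, against 17.1 kcal/mol for a reaction energy alone, both as sizes; in eight pairs out of ten the change is 0.8 kcal/mol or less; of 33 pairs with a lower member in electronic energy, that member is still the lower in free energy in 31, the other one in none, and the call is too close in 2; this pair was itself counted. Given a further pair from this class, take the difference as it stands in electronic energy and use that value in free energy: eight pairs out of ten stay within 0.8 kcal/mol; the ranking is kept in 31 of 33 ranked pairs; one reaction energy alone shifts by 17.1 kcal/mol in the median, at least double the 0.3 kcal/mol of a difference; the 0.8 kcal/mol reflects how the differences scatter, not how accurate the harmonic treatment is. Carried over unchanged, this pair's difference would be off by 1.0 kcal/mol, outside the 0.8 kcal/mol allowed; the ranking is the same both times: the trifluoroacetyl member lies lower in electronic energy and in free energy.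

How often such an estimate holds was counted on some computed cases of the class; for further cases it may hold less often.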